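Seeing `C[CH:3]=[N+:2]=[N-:7].COC[C:8]1=[CH:6]CCC1>>COC[C@@:8]12CCC[C@@H:6]1[C@@H:3](C)[N:2]=[N:7]2`, the forecaster reasoned that C3 would be the nucleophilic end of the dipole, while N7 would be its electrophilic end. The step drawn here, read from left to right, is a 1,3-dipolar cycloaddition of a diazo compound to an alkene. Partner A is `C[CH:3]=[N+:2]=[N-:7]`, which bears N2, C3 and N7, and partner B is `COC[C:8]1=[CH:6]CCC1`, which bears C6 and C8. C3 bears a methyl group and is bonded to N2, which is bonded to the terminal N7. C8 carries the methoxymethyl group, C6 carries one hydrogen, and both sit in a ring of five carbon atoms. Two bonds form, C3-C6 and N7-C8, and a second ring of five atoms closes through N2. C3-N2 drops to a single bond, and C6-C8 drops to a single bond.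

The forecaster judged C8 to be the more substituted end of the alkene. It reasoned that the nitrogen end of the dipole would have the lower intrinsic reactivity. Formation of the carbon-carbon bond was expected to run ahead of formation of the nitrogen-carbon bond. C3-C6 should therefore be clearly the shorter partial bond at the transition state, with N7-C8 pushed further out. The forecaster assumed that the alkene would lack electronic activation. It argued that the methyl group on the dipole would also count against an easy addition. The forecaster concluded that the addition would come with difficulty, and it guessed a barrier from these costs. The forecaster pictured a central transition state that would be neither reactant-like nor product-like.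

The calculation begins with the shape of the path. The path runs in one stage. The optimised saddle point has C3-C6 at 2.26 Å at the transition state. The forecast of 2.20 Å for C3-C6 turned out 0.06 Å too short, which counts as a hit. The same structure has N7-C8 at 2.33 Å. The forecast of 2.50 Å for N7-C8 turned out 0.17 Å too long. The new ring ends up with C3-C6 at 1.54 Å at the product end of the path and N7-C8 at 1.50 Å.

How far have the bonds come at the saddle point? Charges are IAO charges and bond orders are Wiberg bond orders in the IAO basis, at B3LYP-D3(BJ)/def2-SVP. The two new bonds show a C3-C6 bond order of 0.33 at the transition state and an N7-C8 bond order of 0.25. Within the two partners stand a C3-N2 bond order of 1.29, a C6-C8 bond order of 1.54 and an N2-N7 bond order of 2.27. C3-C6 stands at 34% of its change in bond order, and N7-C8 stands at 26% of its change in bond order. On average the two forming bonds stand at 30% of their change in bond order. The blind forecast that the transition state would be central does not hold: the transition state is early.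

Next comes the flow of charge. Partner A has given up 0.08 e of charge at the transition state, and partner B has taken up 0.08 e of charge at the transition state. The diazo carbon goes with a charge of -0.24 e on C3 at the reactant end of the path and a charge of -0.12 e on C3 at the transition state. The terminal nitrogen goes with a charge of -0.17 e on N7 at the reactant end of the path and a charge of -0.12 e on N7 at the transition state.

Energies remain. Unless something else is named, barriers are counted from the complex of the two partners and given in enthalpy, in the gas phase, at ωB97M-V/def2-TZVP//B3LYP-D3(BJ)/def2-SVP. Over the whole step the calculation gives a reaction energy of -36.4 kcal/mol in enthalpy between the minima at the two ends of the path at ωB97M-V/def2-TZVP//B3LYP-D3(BJ)/def2-SVP in the gas phase. The saddle point can then be taken apart into its two distorted molecules. The electronic distortion energy of partner B at B3LYP-D3(BJ)/def2-SVP in the gas phase, 7.1 kcal/mol, is smaller than that of partner A, 17.4 kcal/mol. The remaining question is the height of the climb from the complex, where on the geometries optimised at B3LYP-D3(BJ)/def2-SVP, the saddle point's and those of the minima on both sides, the barrier in enthalpy above the complex of the two partners in the gas phase comes to 14.5 kcal/mol at B3LYP-D3(BJ)/def2-SVP, 18.6 kcal/mol at M06-2X/def2-TZVP, 13.7 kcal/mol at PBE0-D3(BJ)/def2-SVP, 17.4 kcal/mol at ωB97X-D/6-311+G(d,p) and 17.0 kcal/mol at ωB97M-V/def2-TZVP. The blind forecast of 25.5 kcal/mol for the barrier in enthalpy above the complex of the two partners at ωB97M-V/def2-TZVP//B3LYP-D3(BJ)/def2-SVP in the gas phase turned out 8.5 kcal/mol too high.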